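`c1cc(C2CC2)[n:3][c:7]([N:1]=[N+:4]=[N-:2])c1`

A: Start at N3, the nitrogen of the six-membered ring. One neighbour is C7, which carries the azide chain N1, N4, N2, with N2 at its free end. The other neighbour is a ring carbon bearing the cyclopropyl group.

B: Draw the step.

A: As drawn, it is `c1cc(C2CC2)[n:3][c:7]([N:1]=[N+:4]=[N-:2])c1>>c1cc(C2CC2)[n:3]2[n:2][n:4][n:1][c:7]2c1`.

B: And what do we call it?

A: The step drawn here, read from left to right, is an azide-tetrazole ring closure.

B: Which atoms meet?

A: The terminal atom N2 meets N3, and N3-N2 is the one bond that forms. The product carries a new five-membered ring fused to the old one.

B: What stays open, then? How high is the saddle point on the way there, which number gets the name barrier, and from which zero is it counted?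

A: Take the convention first: unless something else is named, an energy here is an electronic energy at ωB97M-V/def2-TZVP on geometries from B3LYP-D3(BJ)/def2-SVP in the gas phase, and a barrier is counted from the reactant at its lowest located minimum. The step then has a barrier in electronic energy above the reactant at its lowest located minimum at ωB97M-V/def2-TZVP//B3LYP-D3(BJ)/def2-SVP in the gas phase that comes to 19.9 kcal/mol.

B: That is the bare electronic energy. What comes next?

A: Zero-point energy is the vibrational energy that a molecule keeps even in its lowest quantum state. With this term the step has a barrier in electronic energy with zero-point energy above the reactant at its lowest located minimum at ωB97M-V/def2-TZVP//B3LYP-D3(BJ)/def2-SVP in the gas phase that comes to 19.4 kcal/mol.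

B: Enthalpy?

A: Going from electronic energy to enthalpy at B3LYP-D3(BJ)/def2-SVP in the gas phase lowers the barrier, counted from the reactant at its lowest located minimum, by 1.1 kcal/mol. The step stands at a barrier in enthalpy above the reactant at its lowest located minimum at ωB97M-V/def2-TZVP//B3LYP-D3(BJ)/def2-SVP in the gas phase that comes to 18.8 kcal/mol.

B: Free energy, in the harmonic treatment?

A: The calculation arrives at a barrier in free energy (harmonic, 1 atm) above the reactant at its lowest located minimum at ωB97M-V/def2-TZVP//B3LYP-D3(BJ)/def2-SVP in the gas phase that comes to 20.5 kcal/mol. Going from electronic energy to free energy (harmonic, 1 atm) at B3LYP-D3(BJ)/def2-SVP in the gas phase moves the barrier, counted from the reactant at its lowest located minimum, by 0.6 kcal/mol, which counts as about the same.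

B: And the low modes?

A: Treated after Grimme, they give a barrier in free energy (low modes after Grimme, 1 atm) above the reactant at its lowest located minimum at ωB97M-V/def2-TZVP//B3LYP-D3(BJ)/def2-SVP in the gas phase that comes to 20.2 kcal/mol.

B: The standard state is the last item on that road.

A: In the harmonic treatment, the other standard state gives a barrier in free energy (harmonic, 1 M) above the reactant at its lowest located minimum at ωB97M-V/def2-TZVP//B3LYP-D3(BJ)/def2-SVP in the gas phase that comes to 20.5 kcal/mol. With the low modes after Grimme, that standard state gives a barrier in free energy (low modes after Grimme, 1 M) above the reactant at its lowest located minimum at ωB97M-V/def2-TZVP//B3LYP-D3(BJ)/def2-SVP in the gas phase that comes to 20.2 kcal/mol.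

B: Now the zero. Are there two partners to separate?

A: One molecule reacts within itself, so neither separated partners nor a complex come in. The step also has a barrier in electronic energy above the minimum at the reactant end of the path at ωB97M-V/def2-TZVP//B3LYP-D3(BJ)/def2-SVP in the gas phase that comes to 19.9 kcal/mol.

B: Where does the step lead?

A: The step shows a reaction energy of -3.0 kcal/mol in electronic energy between the minima at the two ends of the path at ωB97M-V/def2-TZVP//B3LYP-D3(BJ)/def2-SVP in the gas phase. It also shows a reaction energy of 2.0 kcal/mol in electronic energy between the minima at the two ends of the path at B3LYP-D3(BJ)/def2-SVP in the gas phase.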